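`N[CH2:9]/[C:7](C[CH:2]=[O:1])=[CH:3]/O`

Three bonds have to be made and one has to be given up. C3-C9 forms, C7-C2 forms and O1-H9 forms, while C9-H9 breaks. The whole step is `N[CH2:9]/[C:7](C[CH:2]=[O:1])=[CH:3]/O>>N[CH:9]1[CH:3](O)[C:7]12C[CH:2]2[OH:1]`.

What do the drawn structures say about the rest? In the open chain `N[CH2:9]/[C:7](=[CH:3]/O)C[CH:2]=[O:1]` the atom C2 belongs to an aldehyde group, and C7 and C3 share a double bond whose outer carbon carries a hydroxyl group. C2-O1 drops to a single bond, and C7-C3 drops to a single bond. The hydrogen H9 leaves the carbon next to the amino group and ends on the oxygen of the former aldehyde.

What is built by this? In `N[CH:9]1[CH:3](O)[C:7]12C[CH:2]2[OH:1]` there are two rings of three carbon atoms each, and C7 is the one atom that belongs to both.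

How are the changing atoms arranged at the top of the path? At the saddle point the reacting atoms form a ring of six atoms.

Where do the geometries come from, and how are the energies counted? In what comes next, energies are given in electronic energy at B3LYP-D3(BJ)/def2-SVP in the gas phase, unless something else is named, and a barrier is counted from the minimum at the reactant end of the path. The other levels are single points on the structures optimised there.

What does the barrier do when one of these other levels takes over? The calculation finds that, in electronic energy in the gas phase, the change from B3LYP-D3(BJ)/def2-SVP to M06-2X/def2-TZVP//B3LYP-D3(BJ)/def2-SVP raises the barrier, counted from the minimum at the reactant end of the path, by 3.3 kcal/mol.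

And the remaining level? Here, in electronic energy in the gas phase, the change from B3LYP-D3(BJ)/def2-SVP to ωB97M-V/def2-TZVP//B3LYP-D3(BJ)/def2-SVP raises the barrier, counted from the minimum at the reactant end of the path, by 5.9 kcal/mol.

How high is the barrier itself at each of the three levels? Computed in that order, with the saddle point and the minima on both sides kept as optimised at B3LYP-D3(BJ)/def2-SVP, the barrier in electronic energy above the minimum at the reactant end of the path in the gas phase comes to 72.0 kcal/mol at B3LYP-D3(BJ)/def2-SVP, 75.3 kcal/mol at M06-2X/def2-TZVP and 77.9 kcal/mol at ωB97M-V/def2-TZVP.

What separates the two ends of the path? At the geometry's own level the step has a reaction energy of 33.2 kcal/mol in electronic energy between the minima at the two ends of the path at B3LYP-D3(BJ)/def2-SVP in the gas phase. The next level yields a reaction energy of 25.7 kcal/mol in electronic energy between the minima at the two ends of the path at M06-2X/def2-TZVP//B3LYP-D3(BJ)/def2-SVP in the gas phase. The third level comes to a reaction energy of 29.3 kcal/mol in electronic energy between the minima at the two ends of the path at ωB97M-V/def2-TZVP//B3LYP-D3(BJ)/def2-SVP in the gas phase.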